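Here is the step as drawn: `C[S:1][O:8][C:4](C)(C)[C:5]#[C:9]c1ccc(C#N)cc1>>C[S@:1](=[O:8])[C:9](c1ccc(C#N)cc1)=[C:5]=[C:4](C)C`.

The forecaster would begin at C4. C4 carries two methyl groups. The forecaster reasoned that its bond to O8 would therefore be weak and cheap to stretch. The methyl groups should also stabilise any positive character that develops at C4.

I stop there and read the rest of the drawing myself. S1 carries a methyl group and is joined to O8. O8 links S1 to C4. C4 is joined to C5, and C5 shares a triple bond with C9. C9 bears the aryl ring, and that ring has a cyano group para to the alkyne. On the right-hand side S1 still carries its methyl group. It now has a double bond to O8 and a bond to C9. C4 keeps both methyl groups and sits at one end of the allene. C5 sits in the middle of it. C9 keeps the aryl ring at the other end.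

So I write down the changes. C9-S1 forms. C4-O8 breaks. C9-C5 goes from a triple bond to a double bond. C5-C4 rises to a double bond. O8-S1 rises to a double bond. The reacting atoms S1, O8, C4, C5 and C9 form a ring of five at the transition state.

As drawn, from left to right, this step is a [2,3]-sigmatropic rearrangement of a propargylic sulfenate to an allenyl sulfoxide.

Back to the forecaster, at the far end of the chain. The forecaster reasoned that the aryl ring with its cyano group would take up negative character at C9. It also thought that the ring would lower the pi star orbital of the alkyne for sulfur to donate into. A soft, polarisable sulfur should suit a long partial bond. The forecaster concluded that all these effects would pull the barrier down, and it guessed a figure for that barrier.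

Two lengths came next in that reasoning. C4-O8 should already be stretched at the saddle point, and C9-S1 should still be long. The forecaster judged that the weak breaking bond and the soft forming bond would balance, and it concluded that the position would be central.

That is the whole forecast. I keep it aside and go to the calculation, one item at a time.

I start with the saddle point itself. The optimised structure has a single imaginary frequency of 230i cm-1, and the path runs in one stage.

I need an energy scale next: unless the sentence names something else, read every energy as enthalpy at ωB97X-D/def2-TZVP on geometries from B3LYP-D3(BJ)/def2-SVP in the gas phase and every barrier as measured from the minimum at the reactant end of the path.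

For the climb the calculation gives a 19.1 kcal/mol barrier at ωB97X-D/def2-TZVP//B3LYP-D3(BJ)/def2-SVP in the gas phase, in enthalpy, above the minimum at the reactant end of the path. The blind forecast of 17.0 kcal/mol for the barrier in enthalpy above the minimum at the reactant end of the path at ωB97X-D/def2-TZVP//B3LYP-D3(BJ)/def2-SVP in the gas phase proved 2.1 kcal/mol too low.

Over the whole step I note a reaction energy of -3.8 kcal/mol at ωB97X-D/def2-TZVP//B3LYP-D3(BJ)/def2-SVP in the gas phase, in enthalpy, between the minima at the two ends of the path.

I take the drawn bonds one at a time. On the new bond I note C9-S1 measuring 1.88 Å at the product end of the path. Beside it stands C9-S1 measuring 2.39 Å at the transition state. The forecast of 2.45 Å for C9-S1 proved 0.06 Å too long, which counts as a hit.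

I go to the oxygen side. The path opens with C4-O8 measuring 1.45 Å at the reactant end of the path, and the saddle point has C4-O8 measuring 1.93 Å at the transition state. The forecast of 2.05 Å for C4-O8 proved 0.12 Å too long, which counts as a hit.

Next I need a scale for bonding: the charges are IAO charges and the bond orders are of Wiberg's kind, in the IAO basis, at B3LYP-D3(BJ)/def2-SVP.

The saddle point shows C9-S1 with a bond order of 0.33 at the transition state and C4-O8 with a bond order of 0.42. Beside them stand C5-C4 with a bond order of 1.34, O8-S1 with a bond order of 1.12 and C9-C5 with a bond order of 2.28.

I look at the two atoms of the sulfur-oxygen link. For sulfur the calculation pairs 0.33 e on S1 at the reactant end of the path with 0.65 e on S1 at the transition state. For oxygen it pairs -0.51 e on O8 at the reactant end of the path with -0.67 e on O8 at the transition state.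

What does the motion across the saddle look like? C9-S1 makes up 44% of the stretching of the two forming and breaking bonds in the imaginary mode, and C4-O8 makes up 56% of the stretching of the two forming and breaking bonds in the imaginary mode.

How far along is each bond? C9-S1 stands at 43% of its change in bond order at the transition state, and C4-O8 stands at 54% of its change in bond order. The two forming and breaking bonds have made 49% of their change in bond order on average, with a synchronicity of 0.89 at the transition state.

Where does that place the saddle point on the path? The blind forecast that the transition state would be central holds: this is a central transition state.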